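`CC(=O)O[CH2:9][CH2:3][S@:7](C)=[O:5]`

Let us draw the groups around the reacting atoms. Every member carries a methyl group and O5 on S7, and S7 sits on C3. The next carbon along is C9, which bears H9. For the 2-acetoxyethyl member the whole reaction is `CC(=O)O[CH2:9][CH2:3][S@:7](C)=[O:5]>>CC(=O)O[CH:9]=[CH2:3].C[S:7][OH:5]`. H9-O5 forms, H9-C9 breaks, C3-S7 breaks, C9-C3 rises to a double bond, and S7-O5 drops to a single bond. The products are an alkene and `CSO`.

What varies is the group on S7, and as drawn the members fall into two sets. In four of them C3 is a methylene and the difference sits on C9. The ester oxygen of the 2-acetoxyethyl member, `CC(=O)O[CH2:9][CH2:3][S@:7](C)=[O:5]`, is bonded straight to C9. The 3,3,3-trifluoropropyl member has a trifluoromethyl group there, the but-3-enyl member a vinyl group, and the 3-chloropropyl member a chloromethyl group. The 2-oxocyclohexyl member, `C[S@:7](=[O:5])[C@H:3]1[CH2:9]CCCC1=O`, is built on a six-membered ring, and the cyclobutyl member, `C[S@@](=O)C1CCC1`, on a four-membered ring. In both of these, C3 and C9 are ring atoms. In the 2-oxocyclohexyl member the ketone carbon is bonded to C3.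

Now the forecast from the drawings alone. The forecaster reasoned that the barrier would depend mainly on how easily H9 transfers. It expected the lowest barrier for the 2-oxocyclohexyl member, with H9 acidified (a mistake, since H9 is β to the ketone, not α) and the new double bond conjugated with the ketone. The but-3-enyl member should come next, with an allylic H9 and a conjugated diene to form. The 3,3,3-trifluoropropyl member would be third, with H9 acidified through the trifluoromethyl group. The 2-acetoxyethyl member would follow, with a pull from the ester oxygen that should be weaker. The 3-chloropropyl member would be slower again, its remote chlorine expected to act weakly. The cyclobutyl member should have the highest barrier, with a double bond to form inside the small ring.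

Before any energy goes on the board, we agree that energies are given in electronic energy at ωB97M-V/def2-TZVP//B3LYP-D3(BJ)/def2-SVP in the gas phase, unless something else is named, and a barrier is counted from the reactant at its lowest located minimum. Across the six barriers, the blind forecast that the barriers would rise in the order the 2-oxocyclohexyl member, the but-3-enyl member, the 3,3,3-trifluoropropyl member, the 2-acetoxyethyl member, the 3-chloropropyl member and the cyclobutyl member does not hold: in rising order of the barrier in electronic energy above the reactant at its lowest located minimum at ωB97M-V/def2-TZVP//B3LYP-D3(BJ)/def2-SVP in the gas phase: the 2-oxocyclohexyl member, 33.3 kcal/mol, and the but-3-enyl member, 33.6 kcal/mol, and the 3,3,3-trifluoropropyl member, 33.9 kcal/mol, about the same; the 3-chloropropyl member, 35.8 kcal/mol; the 2-acetoxyethyl member, 39.0 kcal/mol, and the cyclobutyl member, 39.8 kcal/mol, about the same. The series covers a range of 6.5 kcal/mol between the lowest and the highest value of the barrier in electronic energy above the reactant at its lowest located minimum at ωB97M-V/def2-TZVP//B3LYP-D3(BJ)/def2-SVP in the gas phase in the series.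

Beside the barriers we write the reaction energies, in rising order of the reaction energy in electronic energy between the separate, relaxed molecules of the two sides at ωB97M-V/def2-TZVP//B3LYP-D3(BJ)/def2-SVP in the gas phase: the 2-oxocyclohexyl member, 14.6 kcal/mol, and the but-3-enyl member, 15.3 kcal/mol, about the same; the 2-acetoxyethyl member, 17.8 kcal/mol; the 3-chloropropyl member, 20.1 kcal/mol; the 3,3,3-trifluoropropyl member, 21.5 kcal/mol; the cyclobutyl member, 24.4 kcal/mol. Does the reaction energy go along with the barrier here?

Among the six members, in eight of the eleven pairs that differ in both, the lower barrier in electronic energy above the reactant at its lowest located minimum at ωB97M-V/def2-TZVP//B3LYP-D3(BJ)/def2-SVP in the gas phase goes with the lower reaction energy between the separate, relaxed molecules of the two sides, in the other three with the higher: the two do not go one way together.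

We turn to the transition state. For the atoms there, the charges are IAO charges and the bond orders are of Wiberg's kind, in the IAO basis, at B3LYP-D3(BJ)/def2-SVP. The transition state is central in all six members. Now we take the 2-acetoxyethyl and cyclobutyl members. At the transition state of the 2-acetoxyethyl member, H9-O5, H9-C9 and C3-S7 are about equally far along, and at the transition state of the cyclobutyl member, H9-O5, H9-C9 and C3-S7 are about equally far along. In the other four members we look at the two bonds to the hydrogen. H9-C9 and H9-O5 are about equally far along at the transition state of the 3,3,3-trifluoropropyl member, and at the transition state of the but-3-enyl member, H9-C9 and H9-O5 are about equally far along. At the transition state of the 3-chloropropyl member, H9-C9 and H9-O5 are about equally far along, and H9-C9 and H9-O5 are about equally far along at the transition state of the 2-oxocyclohexyl member. How long is H9-O5 at this point? In rising order of the length of H9-O5 at the transition state: the 3,3,3-trifluoropropyl member, 1.21 Å; the 3-chloropropyl member, 1.25 Å, and the cyclobutyl member, 1.25 Å, and the 2-acetoxyethyl member, 1.27 Å, and the but-3-enyl member, 1.28 Å, about the same; the 2-oxocyclohexyl member, 1.32 Å.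

Last on the board goes C9, member by member. We write down C9 with a charge of -0.09 e at the transition state of the 2-acetoxyethyl member, C9 with a charge of -0.35 e at the transition state of the 3,3,3-trifluoropropyl member and C9 with a charge of -0.29 e at the transition state of the but-3-enyl member. Beside these stand C9 with a charge of -0.28 e at the transition state of the 3-chloropropyl member, C9 with a charge of -0.26 e at the transition state of the 2-oxocyclohexyl member and C9 with a charge of -0.29 e at the transition state of the cyclobutyl member. Does the charge on C9 go along with the barrier here?

Among the six members, in six of the seven pairs that differ in both, the lower barrier in electronic energy above the reactant at its lowest located minimum at ωB97M-V/def2-TZVP//B3LYP-D3(BJ)/def2-SVP in the gas phase goes with the more negative charge on C9 at the transition state, in the other one with the less negative; in four further pairs the barrier differs though that charge does not.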